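`C=[C:8](C[NH:2][CH:6]=O)[O:1]N`

In the structures as drawn, C8 carries an aminooxy group through O1 and a terminal methylene through its double bond, N2 carries a formyl group and one hydrogen, and one methylene carbon links C8 to N2: `C=[C:8](C[NH:2][CH:6]=O)[O:1]N>>C=[C:8]1C[NH:2]1.N[O:1][CH:6]=O`. The steps classed with this one are steps that start from one molecule, taken from two public data sets and computed anew; they share one pattern of bonds with it: a carbon-nitrogen bond forms, a carbon-oxygen bond forms, a carbon-nitrogen bond breaks and a carbon-oxygen bond breaks. In the steps of one class the same bonds change and the same ones share an atom; the members have at most 10 non-hydrogen atoms.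

The reactant `C=[C:8](C[NH:2][CH:6]=O)[O:1]N` is one open-chain molecule, a secondary formamide whose nitrogen N2 stands two bonds from C8. C6 is the formyl carbon: it bears one hydrogen and a double bond to oxygen, and its single bond to N2 is the amide bond. O1 stands between C8 and the amino nitrogen. Four bonds change in this step, all of them among N2, C6, O1 and C8. N2-C8 forms and C8-O1 breaks: on C8, nitrogen replaces oxygen. C6-O1 forms and N2-C6 breaks: on C6, oxygen replaces nitrogen. At the saddle point these reacting atoms form a ring of four atoms. The step gives two molecules. New in `C=[C:8]1C[NH:2]1` is a ring of three atoms, made up of N2, C8 and the methylene carbon, with N2 bearing its hydrogen and C8 bearing the exocyclic double bond. In `N[O:1][CH:6]=O` the formyl group stands on O1, which bears the amino group.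

On geometries from B3LYP-D3(BJ)/def2-SVP throughout: electronic energies in the gas phase, with barriers from the minimum at the reactant end of the path. The barrier of this step: 94.9 kcal/mol at M06-2X/def2-TZVP; 93.8 kcal/mol at ωB97M-V/def2-TZVP; the move, -1.1 kcal/mol. Its class, 107 steps computed alike, has a median of -2.1 kcal/mol for that change, with eight of ten from -3.6 kcal/mol to -0.8 kcal/mol: this step lies inside that span. For a next step of this class computed alike, add the class's median to its barrier at M06-2X/def2-TZVP and allow 1.5 kcal/mol either way for the barrier at ωB97M-V/def2-TZVP: of the steps counted, eight of ten or more bear that out. On this step itself the barrier at M06-2X/def2-TZVP lies 1.1 kcal/mol from the one at ωB97M-V/def2-TZVP; the median added brings it to 92.8 kcal/mol, 1.0 kcal/mol away: within the allowance. This step is one of the 107 steps counted.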